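`C=C[N:7]=[N+:5]=[N-:1].CC(=O)[C:6](C)=[CH2:4]`

Two bonds have to be made, N7-C4 and N1-C6, and none is drawn as breaking: `C=C[N:7]=[N+:5]=[N-:1].CC(=O)[C:6](C)=[CH2:4]>>C=C[N:7]1[N:5]=[N:1][C@@:6](C)(C(C)=O)[CH2:4]1`. C4-C6 drops to a single bond. N7-N5 drops to a single bond as well. N7 carries the vinyl group, C4 is the methylene end of the alkene, and C6 carries a methyl group and an acetyl group. The product as drawn holds a ring of five atoms: N7, N5, N1, C6 and C4.

As drawn, from left to right, this step is a 1,3-dipolar cycloaddition of an azide to an alkene.

At the saddle point the reacting atoms form a ring of five atoms, and the acetyl carbonyl group is s-cis to the reacting C4-C6 double bond. That saddle point and the minima on both sides were optimised at B3LYP-D3(BJ)/def2-SVP, and every other level here is a single point on those structures. Two questions are open. How high is the barrier on the way to the new ring, and what reaction energy belongs to the step? And how far do these numbers differ from one level to another?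

The first question belongs to the level of the structures themselves. Here the level is B3LYP-D3(BJ)/def2-SVP in the gas phase, energies are told in electronic energy and a barrier is measured from the separated molecules, save where something else is named. The calculation finds an 11.9 kcal/mol barrier at B3LYP-D3(BJ)/def2-SVP in the gas phase, in electronic energy, above the separated molecules. For the two sides of the step it has a -29.8 kcal/mol reaction energy at B3LYP-D3(BJ)/def2-SVP in the gas phase, in electronic energy, between the separate, relaxed molecules of the two sides.

What does a single point give when the basis set stays def2-SVP by name of its level, B3LYP/def2-SVP? The barrier comes out as an 18.8 kcal/mol barrier at B3LYP/def2-SVP//B3LYP-D3(BJ)/def2-SVP in the gas phase, in electronic energy, above the separated molecules. The two sides of the step stand at a -23.3 kcal/mol reaction energy at B3LYP/def2-SVP//B3LYP-D3(BJ)/def2-SVP in the gas phase, in electronic energy, between the separate, relaxed molecules of the two sides. From B3LYP-D3(BJ)/def2-SVP to B3LYP/def2-SVP//B3LYP-D3(BJ)/def2-SVP the barrier, counted from the separated molecules, rises by 6.9 kcal/mol; both barriers are in electronic energy in the gas phase.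

Two other single points pair one functional with two basis sets. What does the one with the Pople basis set say? Its answer for the saddle point is a 17.7 kcal/mol barrier at ωB97X-D/6-311+G(d,p)//B3LYP-D3(BJ)/def2-SVP in the gas phase, in electronic energy, above the separated molecules. For the step as a whole it has a -33.1 kcal/mol reaction energy at ωB97X-D/6-311+G(d,p)//B3LYP-D3(BJ)/def2-SVP in the gas phase, in electronic energy, between the separate, relaxed molecules of the two sides. From B3LYP-D3(BJ)/def2-SVP to ωB97X-D/6-311+G(d,p)//B3LYP-D3(BJ)/def2-SVP the barrier, counted from the separated molecules, rises by 5.8 kcal/mol; both barriers are in electronic energy in the gas phase.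

And the partner of that level, with the triple-zeta basis set? Here the saddle point stands at a 20.6 kcal/mol barrier at ωB97X-D/def2-TZVP//B3LYP-D3(BJ)/def2-SVP in the gas phase, in electronic energy, above the separated molecules. The step as a whole comes to a -29.8 kcal/mol reaction energy at ωB97X-D/def2-TZVP//B3LYP-D3(BJ)/def2-SVP in the gas phase, in electronic energy, between the separate, relaxed molecules of the two sides. From B3LYP-D3(BJ)/def2-SVP to ωB97X-D/def2-TZVP//B3LYP-D3(BJ)/def2-SVP the barrier, counted from the separated molecules, rises by 8.7 kcal/mol; both barriers are in electronic energy in the gas phase.

One level remains, a different functional on that triple-zeta basis set. What does it give for the same structures? The saddle point comes out with an 18.6 kcal/mol barrier at ωB97M-V/def2-TZVP//B3LYP-D3(BJ)/def2-SVP in the gas phase, in electronic energy, above the separated molecules. The two sides of the step are separated by a -32.2 kcal/mol reaction energy at ωB97M-V/def2-TZVP//B3LYP-D3(BJ)/def2-SVP in the gas phase, in electronic energy, between the separate, relaxed molecules of the two sides. From B3LYP-D3(BJ)/def2-SVP to ωB97M-V/def2-TZVP//B3LYP-D3(BJ)/def2-SVP the barrier, counted from the separated molecules, rises by 6.7 kcal/mol; both barriers are in electronic energy in the gas phase.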